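What did the forecaster have in hand, and what was missing? It had the drawn reactant `[CH2:8]=[C:1]([O:9][CH2:7]/[CH:5]=[CH:6]/Cl)O[Si](C)(C)C`, the drawn product `[CH2:7]=[CH:5][C@H:6](Cl)[CH2:8][C:1](=[O:9])O[Si](C)(C)C`, the list of bonds that change and the chair shape of the ring. It had no energy, no length and no bond order. The structures themselves say this much. A chain of six atoms runs from C8 through C1, O9, C7 and C5 to C6. C8-C6 forms and O9-C7 breaks. C1 bears the silyloxy group, and C6 bears the chlorine.

How did the reasoning go from there to a barrier? The forecaster reasoned that the silyloxy group on C1 would enrich C8 in electrons and so bring the barrier down. It thought that the chlorine on C6 would draw density from the carbon that accepts the new bond and so push the barrier up again somewhat. For the geometry, the forecaster pictured a dissociative saddle point. The carbon-oxygen bond was expected to be stretched beyond its usual length while the new carbon-carbon bond would still be long. The forecaster judged that both bonds would be changed to comparable extents, so that the transition state should sit centrally on the path.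

What has to be known before any of this can be weighed? To begin with, whether the optimised structure is a proper saddle point for this change. It carries a single imaginary frequency of 468i cm-1, and the path runs in one stage. Which of the two bonds carries that motion? In the vibration, O9-C7 makes up 62% of the stretching of the two forming and breaking bonds in the imaginary mode, while C8-C6 makes up 38% of the stretching of the two forming and breaking bonds in the imaginary mode.

Next, the distances. How long is the new bond at the saddle point? The optimised geometry has C8-C6 at 2.43 Å at the transition state, against C8-C6 at 1.53 Å at the product end of the path. The blind forecast of 2.25 Å for C8-C6 at the transition state was 0.18 Å too short. And the bond that is given up? It starts as O9-C7 at 1.43 Å at the reactant end of the path, and the saddle point shows O9-C7 at 1.88 Å at the transition state. For this second distance, the forecast of 1.95 Å for O9-C7 was 0.07 Å too long, which counts as a hit.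

Lengths alone do not tell how much bonding remains, and a word on definitions is needed here: charges are IAO charges and bond orders are Wiberg bond orders in the IAO basis, at B3LYP-D3(BJ)/def2-SVP. The saddle point then has an O9-C7 bond order of 0.47 at the transition state and a C8-C6 bond order of 0.27. On the scale from reactant to product, O9-C7 has covered 49% of the way to its product bond order, and C8-C6 has covered 27% of the way to its product bond order. The two bonds have thus changed less evenly than the forecaster expected, with O9-C7 ahead of C8-C6. What of the four bonds of the ring that only change their order? The ketene acetal side shows a C8-C1 bond order of 1.48 and a C1-O9 bond order of 1.30; the allyl side shows a C5-C6 bond order of 1.54 and a C7-C5 bond order of 1.34. Where, then, does the saddle point lie on the way? Over the pair, the two forming and breaking bonds have made 38% of their change in bond order on average. On its place along the path, the blind forecast that the transition state would be central does not hold: the transition state is early.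

How high is the climb, and from where is it counted? The convention comes once: barriers are counted from the reactant at its lowest located minimum; unless something else is named they are given in electronic energy, in the gas phase, at ωB97M-V/def2-TZVP//B3LYP-D3(BJ)/def2-SVP. The whole step comes with a reaction energy of -34.9 kcal/mol in electronic energy between the separate, relaxed molecules of the two sides at ωB97M-V/def2-TZVP//B3LYP-D3(BJ)/def2-SVP in the gas phase. The chair saddle point stands at a barrier of 25.8 kcal/mol in electronic energy above the reactant at its lowest located minimum at ωB97M-V/def2-TZVP//B3LYP-D3(BJ)/def2-SVP in the gas phase. Against that number, the blind forecast of 22.0 kcal/mol for the barrier in electronic energy above the reactant at its lowest located minimum at ωB97M-V/def2-TZVP//B3LYP-D3(BJ)/def2-SVP in the gas phase was 3.8 kcal/mol too low.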